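`COc1ccc([CH2:9][C:8][O:4]C)cc1`

What is the barrier of this step, and what exactly does that number stand for?

The bond H9-C8 forms in `COc1ccc([CH2:9][C:8][O:4]C)cc1>>COc1ccc(/[CH:9]=[CH:8]/[O:4]C)cc1`. The bond H9-C9 breaks in the same step. As drawn, from left to right, this step is a 1,2-shift of hydrogen in a singlet carbene. Read from the drawing, C8 is the carbene carbon: it carries the methoxy oxygen O4, is joined to C9 and has no further bond. C9 bears two hydrogens, H9 among them, and the benzene ring with its own methoxy group in the para position. H9 moves across from C9 to C8, and C9-C8 rises to a double bond.

Three questions are open. How high does the saddle point stand over the reactant? How does that height change from one kind of energy to the next? From which point is it counted?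

Answering them needs a convention. Energies are given in electronic energy at ωB97M-V/def2-TZVP//B3LYP-D3(BJ)/def2-SVP in the gas phase, unless something else is named, and a barrier is counted from the reactant at its lowest located minimum. The transfer of H9 from C9 to C8 meets a barrier in electronic energy above the reactant at its lowest located minimum at ωB97M-V/def2-TZVP//B3LYP-D3(BJ)/def2-SVP in the gas phase that comes to 18.9 kcal/mol. This bare electronic figure opens the sequence of kinds of energy.

Zero-point energy is the vibrational energy that a molecule retains in its lowest quantum state. Once this term is included, the step has a barrier in electronic energy with zero-point energy above the reactant at its lowest located minimum at ωB97M-V/def2-TZVP//B3LYP-D3(BJ)/def2-SVP in the gas phase that comes to 16.4 kcal/mol. Seen as a shift, going from electronic energy to electronic energy with zero-point energy at B3LYP-D3(BJ)/def2-SVP in the gas phase lowers the barrier, counted from the reactant at its lowest located minimum, by 2.5 kcal/mol.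

Enthalpy is the next kind, and here the calculation places a barrier in enthalpy above the reactant at its lowest located minimum at ωB97M-V/def2-TZVP//B3LYP-D3(BJ)/def2-SVP in the gas phase that comes to 16.2 kcal/mol. Free energy follows in the sequence, and the step shows a barrier in free energy (harmonic, 1 atm) above the reactant at its lowest located minimum at ωB97M-V/def2-TZVP//B3LYP-D3(BJ)/def2-SVP in the gas phase that comes to 16.8 kcal/mol. The treatment of the low modes is the next thing to vary, and with it the step has a barrier in free energy (low modes after Grimme, 1 atm) above the reactant at its lowest located minimum at ωB97M-V/def2-TZVP//B3LYP-D3(BJ)/def2-SVP in the gas phase that comes to 16.6 kcal/mol.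

The standard state remains. With the other standard state, the harmonic treatment yields a barrier in free energy (harmonic, 1 M) above the reactant at its lowest located minimum at ωB97M-V/def2-TZVP//B3LYP-D3(BJ)/def2-SVP in the gas phase that comes to 16.8 kcal/mol. The low-mode treatment at that same standard state yields a barrier in free energy (low modes after Grimme, 1 M) above the reactant at its lowest located minimum at ωB97M-V/def2-TZVP//B3LYP-D3(BJ)/def2-SVP in the gas phase that comes to 16.6 kcal/mol. All of these figures belong to one and the same saddle point.

Where does the count begin? The figures so far start from the zero named in the convention. The path has a starting point of its own, and from it the calculation has a barrier in electronic energy above the minimum at the reactant end of the path at ωB97M-V/def2-TZVP//B3LYP-D3(BJ)/def2-SVP in the gas phase that comes to 19.2 kcal/mol.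

Where does the step lead? The step has a reaction energy in electronic energy between the minima at the two ends of the path at ωB97M-V/def2-TZVP//B3LYP-D3(BJ)/def2-SVP in the gas phase that comes to -49.4 kcal/mol. The step also shows a reaction energy in electronic energy between the minima at the two ends of the path at B3LYP-D3(BJ)/def2-SVP in the gas phase that comes to -55.0 kcal/mol.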